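`CO[C@@:11]12[CH:3]=[CH:4][C@@H:5]([O:10][C:8]1=O)[C:7](SC)=[CH:6]2>>CO[c:11]1[cH:3][cH:4][cH:5][c:7](SC)[cH:6]1.O=[C:8]=[O:10]`

`CO[C@@:11]12[CH:3]=[CH:4][C@@H:5]([O:10][C:8]1=O)[C:7](C(F)(F)F)=[CH:6]2>>CO[c:11]1[cH:3][cH:4][cH:5][c:7](C(F)(F)F)[cH:6]1.O=[C:8]=[O:10]`

The pair shown is made of two reactions of a single class: from left to right as drawn, a retro-Diels-Alder loss of carbon dioxide from the bicyclic adduct of a 2-pyrone and an alkyne each time.

Both left-hand sides hold one bicyclic skeleton, in which the bridgeheads C11 and C5 are linked by three two-atom bridges: C3-C4, C6-C7 and the ester bridge of C8 and O10. C8 carries a carbonyl oxygen and is attached to C11, O10 is attached to C5, and C11 bears a methoxy group. Each right-hand side holds two molecules: a substituted methoxybenzene, whose six-membered ring consists of C11, C3, C4, C5, C7 and C6, and carbon dioxide, made up of C8, O10 and the carbonyl oxygen. One set of bond changes serves both reactions. C11-C8 and C5-O10 break, and no bond closes between atoms that are unbonded on the left. O10-C8 rises to a double bond. C11-C3, C11-C6, C4-C5 and C5-C7, single bonds on the left, gain double-bond character in the benzene ring, and C3-C4 and C6-C7, double bonds on the left, become bonds of that ring. The one group that differs stands on C7: a methylthio group in the methylthio member, a trifluoromethyl group in the trifluoromethyl member. On the left, C7 is next to the bridgehead C5, which bears O10, and C6 lies between C7 and C11. On the right, the group stands on the ring at C7, next to C5 and C6, with C6 between it and the methoxy-bearing C11.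

Both reaction energies are defined alike: the difference between the separate, relaxed molecules of the two sides, with the left-hand side subtracted; the same structures, those optimised at B3LYP-D3(BJ)/def2-SVP, are used at both levels; a difference of 1.0 kcal/mol or less is too close to call; above that, the lower reaction energy is the more negative or less positive one; the reaction energies compared are electronic ones, for the gas phase.

At B3LYP-D3(BJ)/def2-SVP the reaction energy of the methylthio member is -51.2 kcal/mol and that of the trifluoromethyl member -54.3 kcal/mol: the trifluoromethyl member is lower in reaction energy by 3.1 kcal/mol.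

The methylthio member's reaction energy at ωB97M-V/def2-TZVP amounts to -46.5 kcal/mol, the trifluoromethyl member's to -49.8 kcal/mol, so that the trifluoromethyl member lies 3.3 kcal/mol lower.

Subtracting the methylthio member's reaction energy from the trifluoromethyl member's gives the energy of a formal exchange: the trifluoromethyl member's reaction forwards, the methylthio member's backwards.

The methylthio member's reaction energy shifts by +4.7 kcal/mol between B3LYP-D3(BJ)/def2-SVP and ωB97M-V/def2-TZVP; the trifluoromethyl member's shifts by +4.5 kcal/mol; the difference reads -3.1 kcal/mol at B3LYP-D3(BJ)/def2-SVP and -3.3 kcal/mol at ωB97M-V/def2-TZVP and so changes by 0.2 kcal/mol.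

In this class, where 326 pairs of 245 reactions are counted, signs aside, the median is 3.7 kcal/mol for a reaction energy's shift and 0.3 kcal/mol for a difference's change, and 0.6 kcal/mol bounds the change in eight pairs out of ten; for the 247 pairs that can be ranked at B3LYP-D3(BJ)/def2-SVP, the ranking at ωB97M-V/def2-TZVP is the same in 227, reversed in none and too close to call in 20; this pair was itself counted.

If the pair is a new one of this class, the difference at ωB97M-V/def2-TZVP can be put equal to the one at B3LYP-D3(BJ)/def2-SVP, a rule that is off by 0.6 kcal/mol or less eight times out of ten; of the 247 ranked pairs the ranking survives in 227; for a single reaction energy the median shift is 3.7 kcal/mol, two times the difference's 0.3 kcal/mol or more; the 0.6 kcal/mol reflects how the differences scatter, not how accurate either level is.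

Carried over unchanged, this pair's difference would be off by 0.2 kcal/mol, within the 0.6 kcal/mol allowed; the trifluoromethyl member stays the lower member, at B3LYP-D3(BJ)/def2-SVP and at ωB97M-V/def2-TZVP.

How often such an estimate holds was counted on some computed cases of the class; for further cases it may hold less often.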